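A: Start from the drawing, `CCC/[CH:3]=[CH:1]\[O:4][CH2:8]/[CH:2]=[CH:9]/C`. O4 joins the vinyl carbon C1 and the methylene carbon C8. C3 carries a propyl group, C9 carries a methyl group.
B: Which bonds must change to reach `CCC[C@H:3]([C@H:9](C)[CH:2]=[CH2:8])[CH:1]=[O:4]`?
A: C3-C9 forms and O4-C8 breaks. C1-O4 rises to a double bond, and so does C8-C2. C3-C1 drops to a single bond, as does C2-C9. The reacting atoms form a ring of six atoms at the transition state, a chair.
B: How high would one put the climb from the structures alone?
A: The forecaster reasoned from the unsubstituted parent rearrangement. It reasoned that alkyl groups on both ends of the new bond should push the barrier up slightly. The forecaster thought the cis vinyl ether would be somewhat harder to organise. It expected some relief from alkyl groups stabilising partial charges and the developing carbonyl, so the barrier should end a little above the parent.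
B: And the reaction energy?
A: The forecaster argued that trading a carbon-oxygen single bond and a carbon-carbon double bond for a carbonyl and a carbon-carbon single bond should release energy. It expected a small cost for ending with a terminal vinyl group, and it thought the branching of the product would help.
B: Then fix a convention.
A: Throughout, energies are given in electronic energy at ωB97M-V/def2-TZVP//B3LYP-D3(BJ)/def2-SVP in the gas phase, unless something else is named, and a barrier is counted from the reactant at its lowest located minimum. For this saddle point the calculation finds a 31.8 kcal/mol barrier in electronic energy above the reactant at its lowest located minimum at ωB97M-V/def2-TZVP//B3LYP-D3(BJ)/def2-SVP in the gas phase.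
B: On the height: the blind forecast of 29.0 kcal/mol for the barrier in electronic energy above the reactant at its lowest located minimum at ωB97M-V/def2-TZVP//B3LYP-D3(BJ)/def2-SVP in the gas phase lies 2.8 kcal/mol under the calculated value.
A: The blind forecast of -18.0 kcal/mol for the reaction energy in electronic energy between the separate, relaxed molecules of the two sides at ωB97M-V/def2-TZVP//B3LYP-D3(BJ)/def2-SVP in the gas phase lies 1.8 kcal/mol under the calculated value and counts as a hit.
B: Now the other kinds of energy. What is the zero-point term?
A: It is the vibrational energy that a molecule keeps even in its lowest vibrational state. Here going from electronic energy to electronic energy with zero-point energy at B3LYP-D3(BJ)/def2-SVP in the gas phase lowers the barrier, counted from the reactant at its lowest located minimum, by 1.2 kcal/mol.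
B: Next, enthalpy.
A: The same saddle point then has a 30.0 kcal/mol barrier in enthalpy above the reactant at its lowest located minimum at ωB97M-V/def2-TZVP//B3LYP-D3(BJ)/def2-SVP in the gas phase.
B: And the harmonic free energy?
A: There going from electronic energy to free energy (harmonic, 1 atm) at B3LYP-D3(BJ)/def2-SVP in the gas phase raises the barrier, counted from the reactant at its lowest located minimum, by 1.3 kcal/mol.
B: What comes of treating the low modes differently and changing the standard state?
A: With both, the computed value is a 31.9 kcal/mol barrier in free energy (low modes after Grimme, 1 M) above the reactant at its lowest located minimum at ωB97M-V/def2-TZVP//B3LYP-D3(BJ)/def2-SVP in the gas phase.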